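`[Ru:4]<-1(<-[C]2N(C=CN2c2c(C)cccc2C)c2c(cccc2C)C)([Cl])(=[CH:2]c2ccc(cc2)F)([Cl])<-[CH:1](CC2C(=O)c3ccccc3C2=O)=[CH2:3]1`

Next to the metal we write C2, which carries a para-fluorophenyl ring, and an alkene whose C1 carries a methylene joined to an indanedione ring and whose C3 carries only hydrogens. We sketch the step from this alkene-held alkylidene to the ruthenacyclobutane: `[Ru:4]<-1(<-[C]2N(C=CN2c2c(C)cccc2C)c2c(cccc2C)C)([Cl])(=[CH:2]c2ccc(cc2)F)([Cl])<-[CH:1](CC2C(=O)c3ccccc3C2=O)=[CH2:3]1>>[Ru:4]1([Cl])(<-[C]2N(c3c(C)cccc3C)C=CN2c2c(C)cccc2C)([Cl])[C@@H:1]([CH2:3][C@H:2]1c1ccc(F)cc1)CC1C(=O)c2ccccc2C1=O`. In the starting complex Ru4 bears a dixylyl imidazolylidene carbene and two chloride ligands. The step is a cycloaddition of a bound alkene to a ruthenium-carbon double bond. As drawn, C2-C3 forms; the side-on hold of the alkene gives way to a bond from C1 to Ru4. On the board, Ru4, C1, C3 and C2 now form a ring, with the fluorophenyl ring still on C2 and the dione side chain still on C1. The drawing leaves it out, but at the end C3 is in contact with Ru4. Both energies and geometries were taken from OrbMol v2, a neural network potential; OrbMol v2 imitates ωB97M-V/def2-TZVPD; a small network taught at this level on like steps corrected geometries and energies alike. The complex was taken as a singlet throughout.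

The forecaster was given the structures, the type of step, the method and a remark on the start, and no number. The forecaster saw a neutral, phosphine-free alkylidene with the alkene already held side-on and no ligand to lose, and judged the closure purely intramolecular. The strongly donating carbene opposite the alkene pushed electron density into the metal, and that, it reasoned, favoured back-donation and the metallacycle and kept the barrier low, with only modest reorganisation of the chlorides on top. Closure gave up the conjugation between the metal-carbon double bond and the fluorophenyl ring, which deepened the start and added a little to the climb, while the para fluorine counted for little. With C3 attacking C2 and C1 going to the metal, the aryl ring and the dione-bearing methylene pressed against the xylyl rings, a further small increment, though the carbonyls of the side chain offered weak contacts that deepened the start slightly. It settled on a modest barrier and a saddle fairly early to central, with the bond between C2 and C3 still long on a flat surface.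

The measure is gas-phase electronic energy, from the first minimum. On that scale the computation shows a climb of 4.8 kcal/mol to the saddle point. One initial conformer lies behind the barrier. End minus start comes to -0.9 kcal/mol, and the two count as level, and zero-point energy is left out of the electronic energies. The guess for the barrier, 10.0 kcal/mol, turned out 5.2 kcal/mol too high.

Now we follow the atoms along the board. What happens to the alkene bond between C1 and C3 as the ring forms? C1-C3 runs from 1.36 Å at the start to 1.42 Å at the saddle and to 1.60 Å at the end. And the link from Ru4 to C2? At the start Ru4-C2 is 1.83 Å, at the transition state 1.86 Å, at the end 1.97 Å. We then look at how the alkene carbons sit on the metal. Ru4-C1 goes from 2.10 Å at the transition state to 1.94 Å at the end, and Ru4-C3 goes from 2.26 Å in the transition state to 2.20 Å at the end. What does the angle at Ru4 do along the path? At the saddle point the angle C2-Ru4-C1 comes to 97°; it is 110° at the start and 88° at the end. Last we come to the new bond on the board. At the saddle point C2-C3 is 2.07 Å, at the end 1.57 Å. The forecast of 2.12 Å for C2-C3 in the transition state was 0.05 Å too long.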